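Look first at what is drawn on the board. In `[CH2:7]=[S+:4][O-:5]`, C7 is a methylene carbon double-bonded to S4, and S4 carries O5, with a formal plus on S4 and a formal minus on O5. In `C[C:1]#[CH:9]`, a triple bond joins C1 and C9; C1 bears the methyl group and C9 bears a hydrogen.

Which atoms can meet? C7 and O5 are the two ends of the three-atom chain, and C1 and C9 are the two carbons of the triple bond, so you have two possible pairings. One pairing is `[CH2:7]=[S+:4][O-:5].C[C:1]#[CH:9]>>C[C:1]1=[CH:9][CH2:7][S:4][O:5]1`: C7-C9 forms, O5-C1 forms, and the product `CC1=CCSO1` has the methyl-bearing carbon bonded to oxygen. We call this the substituted carbon at oxygen path. The other pairing is `[CH2:7]=[S+:4][O-:5].C[C:1]#[CH:9]>>C[C:1]1=[CH:9][O:5][S:4][CH2:7]1`: C7-C1 forms, O5-C9 forms, and the product `C[C:1]1=[CH:9][O:5][S:4][CH2:7]1` has the methyl-bearing carbon bonded to C7. We call this the substituted carbon at carbon path. Each product is a ring of five atoms, and in each you can see a double bond between C1 and C9 and single bonds from sulfur to C7 and O5.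

What would you bet on from the structures alone? The forecaster reasoned that C7 would be the soft, nucleophilic end of the chain. It reasoned that O5 would be the hard end, ready to close onto the carbon best able to carry positive charge. The forecaster thought that the methyl group should stabilise positive character on C1. It expected C9 to be the exposed site for the dominant bond. The forecaster argued that C7 should attack C9 and that O5 should close onto C1. The other pairing would put the carbon end next to the methyl group and would ask positive character to develop on C9. The forecaster expected that the substituted carbon at oxygen path would have the lower barrier. The forecaster judged that a clear gap would separate the two barriers.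

Now the energies: the level is ωB97M-V/def2-TZVP//B3LYP-D3(BJ)/def2-SVP in the gas phase and the energies are given in electronic energy, unless something else is named; a barrier is counted from the separated molecules. The blind forecast that the substituted carbon at oxygen path would have the lower barrier holds: the barrier in electronic energy above the separated molecules at ωB97M-V/def2-TZVP//B3LYP-D3(BJ)/def2-SVP in the gas phase on the substituted carbon at oxygen path, 20.9 kcal/mol, is lower than that on the substituted carbon at carbon path, 24.6 kcal/mol. On the size of the gap, the blind forecast of 2.5 kcal/mol for the gap by which the substituted carbon at oxygen path would lie below the other, both barriers taken in electronic energy above the separated molecules at ωB97M-V/def2-TZVP//B3LYP-D3(BJ)/def2-SVP in the gas phase, came out 1.2 kcal/mol too small, which counts as a hit.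

Now follow each path to its saddle point. At the transition state the reacting atoms form a ring of five atoms on both paths. How far apart are the new partners there? The optimised structure for C7 meeting C9 has lengths of 2.11 Å for C7-C9 and 2.37 Å for O5-C1 at the transition state of the substituted carbon at oxygen path. For the pairing of C7 with C1, the calculation finds lengths of 2.18 Å for C7-C1 and 2.20 Å for O5-C9 at the transition state of the substituted carbon at carbon path.

Where do the two saddle points stand against each other? The substituted carbon at oxygen path is favoured over the substituted carbon at carbon path, of the paths computed. In the calculation, the barrier in electronic energy above the separated molecules at ωB97M-V/def2-TZVP//B3LYP-D3(BJ)/def2-SVP in the gas phase of the substituted carbon at oxygen path lies 3.7 kcal/mol below that of the substituted carbon at carbon path.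

Now compare the two saddle points, one question at a time. Before any talk of bond change, you need a definition: by bond order is meant the Wiberg bond order in the IAO basis, at B3LYP-D3(BJ)/def2-SVP. How far have the forming bonds come? The mean share of their change in bond order that the two forming bonds have made at the transition state of the substituted carbon at carbon path, 31%, and that at the transition state of the substituted carbon at oxygen path, 30%, are about the same. And where do the saddle points sit along their paths? The transition state is early in both paths. How evenly do the two forming bonds share the work? The synchronicity at the transition state of the substituted carbon at carbon path, 0.85, is larger than that at the transition state of the substituted carbon at oxygen path, 0.71. Which bond is in front on the path that joins O5 to C1? C7-C9 is further along than O5-C1 at the transition state of the substituted carbon at oxygen path.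

Turn now to the products you drew at the start. The reaction energy in electronic energy between the separate, relaxed molecules of the two sides at ωB97M-V/def2-TZVP//B3LYP-D3(BJ)/def2-SVP in the gas phase on the substituted carbon at oxygen path, -53.4 kcal/mol, is lower than that on the substituted carbon at carbon path, -50.1 kcal/mol.

What does the geometry method say on its own? The barrier in electronic energy above the separated molecules at B3LYP-D3(BJ)/def2-SVP in the gas phase on the substituted carbon at carbon path, 14.4 kcal/mol, is higher than that on the substituted carbon at oxygen path, 11.0 kcal/mol.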